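In `O=C[C@@]1(F)C[C@@H:9]2[C:3](=O)[O:8][C@H:4]1[CH:6]=[CH:7]2>>O=[C:3]=[O:8].O=C[C@@]1(F)C[CH:9]=[CH:7][CH:6]=[CH:4]1`, C4 carries the ring oxygen O8 and stands next to the ring carbon that bears both the fluorine and the formyl group. C9 carries the carbonyl carbon C3 and stands next to a methylene group. C3 and O8 are bonded to each other, and this two-atom lactone bridge spans C9 and C4 across a six-membered carbocycle. The one carbon-carbon double bond of that ring is C7-C6, and it links the two bridgeheads through their neighbours.

Which bonds must change? C9-C3 breaks and C4-O8 breaks, and the bridge leaves as a separate molecule in which O8-C3 rises to a double bond. In the remaining ring, C9-C7 rises to a double bond, C6-C4 rises to a double bond, and C7-C6 drops to a single bond. As drawn, from left to right, this step is a retro-Diels-Alder loss of carbon dioxide from the bicyclic adduct of a 2-pyrone and an alkene.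

The saddle point and the minima on both sides were optimised at B3LYP-D3(BJ)/def2-SVP, and every other level here is a single point on those geometries. How high is the barrier at the level of the optimisation? What does each other level give for this one saddle point? How far does each of those values lie from the first?

Unless the sentence names something else, read every energy as electronic energy at B3LYP-D3(BJ)/def2-SVP in the gas phase and every barrier as measured from the reactant at its lowest located minimum. For the step as drawn, the calculation gives a 32.2 kcal/mol barrier above the reactant at its lowest located minimum, in electronic energy at B3LYP-D3(BJ)/def2-SVP in the gas phase.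

The single points come next, one name after another. The first of them yields a 37.3 kcal/mol barrier above the reactant at its lowest located minimum, in electronic energy at PBE0-D3(BJ)/def2-SVP//B3LYP-D3(BJ)/def2-SVP in the gas phase. A change of basis set alone brings a 35.6 kcal/mol barrier above the reactant at its lowest located minimum, in electronic energy at PBE0-D3(BJ)/def2-TZVP//B3LYP-D3(BJ)/def2-SVP in the gas phase. The next name on the list of levels yields a 39.6 kcal/mol barrier above the reactant at its lowest located minimum, in electronic energy at M06-2X/6-311+G(d,p)//B3LYP-D3(BJ)/def2-SVP in the gas phase. Then comes a 37.5 kcal/mol barrier above the reactant at its lowest located minimum, in electronic energy at ωB97X-D/def2-TZVP//B3LYP-D3(BJ)/def2-SVP in the gas phase, and the last single point yields a 39.5 kcal/mol barrier above the reactant at its lowest located minimum, in electronic energy at ωB97M-V/def2-TZVP//B3LYP-D3(BJ)/def2-SVP in the gas phase.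

What about the two ends of the step? The level of the optimisation gives a reaction energy of -6.6 kcal/mol between the separate, relaxed molecules of the two sides, in electronic energy at B3LYP-D3(BJ)/def2-SVP in the gas phase. In the same order of levels, the next two single points give a reaction energy of 0.8 kcal/mol between the separate, relaxed molecules of the two sides, in electronic energy at PBE0-D3(BJ)/def2-SVP//B3LYP-D3(BJ)/def2-SVP in the gas phase and a reaction energy of -4.3 kcal/mol between the separate, relaxed molecules of the two sides, in electronic energy at PBE0-D3(BJ)/def2-TZVP//B3LYP-D3(BJ)/def2-SVP in the gas phase. The one after them gives a reaction energy of -5.1 kcal/mol between the separate, relaxed molecules of the two sides, in electronic energy at M06-2X/6-311+G(d,p)//B3LYP-D3(BJ)/def2-SVP in the gas phase. The final pair gives a reaction energy of -9.4 kcal/mol between the separate, relaxed molecules of the two sides, in electronic energy at ωB97X-D/def2-TZVP//B3LYP-D3(BJ)/def2-SVP in the gas phase and a reaction energy of -5.0 kcal/mol between the separate, relaxed molecules of the two sides, in electronic energy at ωB97M-V/def2-TZVP//B3LYP-D3(BJ)/def2-SVP in the gas phase.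

That leaves the last question, the distance of each barrier from the one at the level of the optimisation. Beginning with the first single point, from B3LYP-D3(BJ)/def2-SVP to PBE0-D3(BJ)/def2-SVP//B3LYP-D3(BJ)/def2-SVP the barrier, counted from the reactant at its lowest located minimum, rises by 5.1 kcal/mol; both barriers are in electronic energy in the gas phase. For its partner in the second basis set, from B3LYP-D3(BJ)/def2-SVP to PBE0-D3(BJ)/def2-TZVP//B3LYP-D3(BJ)/def2-SVP the barrier, counted from the reactant at its lowest located minimum, rises by 3.4 kcal/mol; both barriers are in electronic energy in the gas phase. Turning to the next name, from B3LYP-D3(BJ)/def2-SVP to M06-2X/6-311+G(d,p)//B3LYP-D3(BJ)/def2-SVP the barrier, counted from the reactant at its lowest located minimum, rises by 7.4 kcal/mol; both barriers are in electronic energy in the gas phase. Of the final pair, the first entry is this: from B3LYP-D3(BJ)/def2-SVP to ωB97X-D/def2-TZVP//B3LYP-D3(BJ)/def2-SVP the barrier, counted from the reactant at its lowest located minimum, rises by 5.3 kcal/mol; both barriers are in electronic energy in the gas phase. And for the last single point, from B3LYP-D3(BJ)/def2-SVP to ωB97M-V/def2-TZVP//B3LYP-D3(BJ)/def2-SVP the barrier, counted from the reactant at its lowest located minimum, rises by 7.3 kcal/mol; both barriers are in electronic energy in the gas phase.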